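At one end of the reacting chain sits a benzene ring with a chlorine meta to the chain, and at the other end sits a bare methylene group: `Clc1cccc([CH2:8]/[CH:5]=[CH:2]\[CH:3]=[CH:1]/[CH:6]=[CH2:4])c1>>Clc1cccc(/[CH:8]=[CH:5]/[CH:2]=[CH:3]\[CH:1]=[CH:6]/[CH3:4])c1`.

The step drawn here, read from left to right, is a [1,7]-sigmatropic hydrogen shift.

What is the reactant? It is a triene, an open chain of seven carbons in the order C8, C5, C2, C3, C1, C6, C4, joined to the benzene ring through C8. C8 is a saturated carbon. It bears the ring, C5 and two hydrogens, one of which is called H8 here. C4 bears two hydrogens, and C5, C2, C3, C1 and C6 bear one each. The chain has no substituent apart from the ring, and neither molecule carries a formal charge.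

Which bonds change? One bond to hydrogen is exchanged for another: H8-C8 breaks and H8-C4 forms. Along the chain, C5-C2 drops to a single bond, C3-C1 drops to a single bond and C6-C4 drops to a single bond. Between them, C8-C5 rises to a double bond, C2-C3 rises to a double bond and C1-C6 rises to a double bond. No carbon-carbon bond forms or breaks, and the benzene ring and its chlorine have no part in the list of changes.

What is new in the product? It is an isomer of the reactant and again a triene. The chain now ends in a methyl group, C4, with the former H8 as one of its three hydrogens. At the other end, C8 bears one hydrogen and the ring stands directly on a double bond.

Counted from the reactant at its lowest located minimum; in this class one molecule passes through the saddle point; all at B3LYP-D3(BJ)/def2-SVP in the gas phase, the geometries and harmonic frequencies too. Zero-point energy is what a molecule's vibrations keep at absolute zero; a barrier takes in its change from starting point to saddle point. A correction of -2.7 kcal/mol leads from 18.2 kcal/mol in electronic energy to 15.5 kcal/mol with zero-point energy. Four in five of 333 counted reactions of the class show a correction from -3.0 kcal/mol to -2.2 kcal/mol, median -2.6 kcal/mol. Among these reactions a correction of -2.6 kcal/mol brought the electronic barrier to the one with zero-point energy, within a margin of 0.4 kcal/mol, in at least four cases in five. Here: 15.6 kcal/mol with the median correction, 15.5 kcal/mol by the calculation: 0.1 kcal/mol apart, inside the margin.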